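`FC(F)(F)[C:2](=[NH:3])[O:6][CH2:5]/[CH:7]=[CH:4]/C1CCCC1`

Two bonds to keep track of here, N3-C4 to make and O6-C5 to break, in `FC(F)(F)[C:2](=[NH:3])[O:6][CH2:5]/[CH:7]=[CH:4]/C1CCCC1>>FC(F)(F)[C:2]([NH:3][C@H:4](C1CCCC1)[CH:7]=[CH2:5])=[O:6]`.

Reading the left side: C2 carries the trifluoromethyl group, is double-bonded to N3 and single-bonded to O6, and O6 is bonded to the methylene carbon C5. C5 is joined to C7, and C7 is double-bonded to C4, which carries the cyclopentyl ring. So N3 and C4 are the two ends of a chain of six atoms, N3, C2, O6, C5, C7, C4, and the new bond closes between those ends while O6-C5, inside the chain, breaks. Reading the right side: C2-O6 rises to a double bond, N3-C2 drops to a single bond, C5-C7 rises to a double bond and C7-C4 drops to a single bond. N3 keeps its hydrogen, C5 is now a methylene end, and C4 is drawn as a stereocentre bearing N3, the cyclopentyl ring, C7 and a hydrogen.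

As drawn, from left to right, this step is a [3,3]-sigmatropic rearrangement of an allylic imidate to an amide (the Overman type).

The saddle point and the minima on both sides were optimised at B3LYP-D3(BJ)/def2-SVP in the gas phase, and at that saddle point the reacting atoms form a ring of six atoms, a chair. Every other level in these notes is a single point on those same structures. Two things are open. How high is the barrier for this step at the level of the optimisation? And what does going to each of the other levels do to that number?

Energies are given in electronic energy at B3LYP-D3(BJ)/def2-SVP in the gas phase and a barrier is counted from the reactant at its lowest located minimum, unless something else is named.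

Taking the other levels one at a time, the opening one comes out like this: with B3LYP-D3(BJ)/def2-SVP as the reference, B3LYP/6-31G(d)//B3LYP-D3(BJ)/def2-SVP gives a barrier, counted from the reactant at its lowest located minimum, that is 5.5 kcal/mol higher, in electronic energy in the gas phase. For the next single point, with B3LYP-D3(BJ)/def2-SVP as the reference, M06-2X/def2-TZVP//B3LYP-D3(BJ)/def2-SVP gives a barrier, counted from the reactant at its lowest located minimum, that is 8.0 kcal/mol higher, in electronic energy in the gas phase. And for the last of the three, with B3LYP-D3(BJ)/def2-SVP as the reference, ωB97M-V/def2-TZVP//B3LYP-D3(BJ)/def2-SVP gives a barrier, counted from the reactant at its lowest located minimum, that is 5.8 kcal/mol higher, in electronic energy in the gas phase.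

Now the barriers themselves, in the same order, with the level of the optimisation at the head of the list. The starting number is a 28.3 kcal/mol barrier at B3LYP-D3(BJ)/def2-SVP in the gas phase, in electronic energy, above the reactant at its lowest located minimum. For the opening single point the climb comes out as a 33.8 kcal/mol barrier at B3LYP/6-31G(d)//B3LYP-D3(BJ)/def2-SVP in the gas phase, in electronic energy, above the reactant at its lowest located minimum. Next comes a 36.3 kcal/mol barrier at M06-2X/def2-TZVP//B3LYP-D3(BJ)/def2-SVP in the gas phase, in electronic energy, above the reactant at its lowest located minimum. The last of the single points has a 34.1 kcal/mol barrier at ωB97M-V/def2-TZVP//B3LYP-D3(BJ)/def2-SVP in the gas phase, in electronic energy, above the reactant at its lowest located minimum.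

Then the far end of the path: the amide on the right against the imidate on the left, levels in the same order once more. The calculation starts from a -19.0 kcal/mol reaction energy at B3LYP-D3(BJ)/def2-SVP in the gas phase, in electronic energy, between the reactant and the product, each at its lowest located minimum. The opening single point has a -12.2 kcal/mol reaction energy at B3LYP/6-31G(d)//B3LYP-D3(BJ)/def2-SVP in the gas phase, in electronic energy, between the reactant and the product, each at its lowest located minimum. Next on the list stands a -14.6 kcal/mol reaction energy at M06-2X/def2-TZVP//B3LYP-D3(BJ)/def2-SVP in the gas phase, in electronic energy, between the reactant and the product, each at its lowest located minimum. The list closes with a -16.0 kcal/mol reaction energy at ωB97M-V/def2-TZVP//B3LYP-D3(BJ)/def2-SVP in the gas phase, in electronic energy, between the reactant and the product, each at its lowest located minimum.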